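`C[CH2:7][C@H:1](C#N)[O:6][C:2](C)=[O:8]`

Let us begin with what sits where on the board. C1 carries the cyano group and the ester oxygen O6. Its neighbour C7 carries a methyl group and the hydrogen H7. O6 leads on to C2, which bears a second methyl group and the carbonyl oxygen O8. We write the whole step out: `C[CH2:7][C@H:1](C#N)[O:6][C:2](C)=[O:8]>>C/[CH:7]=[CH:1]\C#N.C[C:2](=[O:6])[OH:8]`.

The step drawn here, read from left to right, is an ester pyrolysis (syn elimination of an acid from a carboxylic or carbonic ester).

Comparing the two sides, we see that H7-C7 and C1-O6 break and H7-O8 forms. C7-C1 rises to a double bond, O6-C2 rises to a double bond, and C2-O8 drops to a single bond. The atoms H7, C7, C1, O6, C2 and O8 make up a ring of six atoms at the transition state.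

What should we make of that before any numbers go up? From the structures one would expect O8 to reach over and take H7 from C7. The forecaster reasoned that H7-C7 and C1-O6 would both be breaking with only partial compensation at the transition state. It thought that positive charge building at C1 would be destabilized by the cyano group, which should raise the barrier. The forecaster reasoned that the cyano group would pull the two bond changes toward each other in timing, yet it expected C1-O6 to change ahead of H7-C7. It expected the transition state to sit near the middle of the path. The forecaster expected one continuous stage with no intermediate.

Now we need our conventions on the board. Unless the sentence names something else, read every energy as electronic energy at B3LYP-D3(BJ)/def2-SVP in the gas phase and every barrier as measured from the minimum at the reactant end of the path. Throughout, by bond order is meant the Wiberg bond order in the IAO basis.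

We put a finger on H7 and on C1: 5% of the way along the stretch of the path in which the bonds change, the electronic energy at B3LYP-D3(BJ)/def2-SVP in the gas phase lies 22.1 kcal/mol above the minimum at the reactant end of the path; H7-O8 measures 1.83 Å (bond order 0.04), H7-C7 measures 1.09 Å (0.88), C1-O6 measures 1.59 Å (0.84).

Where does the transition state lie? The transition state lies at 54% of the stretch of the path in which the bonds change.

How high is that saddle point? The calculation gives a 53.9 kcal/mol barrier in electronic energy above the minimum at the reactant end of the path at ωB97M-V/def2-TZVP//B3LYP-D3(BJ)/def2-SVP in the gas phase. Beside it stands a 47.5 kcal/mol barrier in electronic energy above the minimum at the reactant end of the path at B3LYP-D3(BJ)/def2-SVP in the gas phase. The blind forecast of 49.0 kcal/mol for the barrier in electronic energy above the minimum at the reactant end of the path at B3LYP-D3(BJ)/def2-SVP in the gas phase came out 1.5 kcal/mol too high, which counts as a hit.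

On the place of the saddle point, the blind forecast that the transition state would be central holds: early or late is judged here by the bond orders: on average the three forming and breaking bonds have come 50% of their way at the transition state (early under 40%, late over 60%), which makes it central; the place on the way, in per cent of the stretch, is a second measure.

Do the bonds change together or one after the other? The blind forecast that C1-O6 would change before H7-C7 along the path stays open: the calculation does not settle it. Bond by bond, C1-O6 has made half of its change by 50% of the stretch of the path in which the bonds change, H7-C7 has made half of its change by 54% of that stretch, and H7-O8 has made half of its change by 56% of that stretch.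

The blind forecast that the path would run in one stage holds: the path runs in one stage.

Our finger moves on to O8 and C1: 74% of the way along the stretch of the path in which the bonds change, the electronic energy at B3LYP-D3(BJ)/def2-SVP in the gas phase lies 33.2 kcal/mol above the minimum at the reactant end of the path; H7-O8 measures 1.00 Å (bond order 0.72), H7-C7 measures 1.70 Å (0.10), C1-O6 measures 2.09 Å (0.11).

At 74% of that stretch the path is not yet at its end: the energy there lies 27.2 kcal/mol above the minimum at the product end of the path. Last on the board stands a reaction energy that comes to 6.0 kcal/mol in electronic energy between the minima at the two ends of the path at B3LYP-D3(BJ)/def2-SVP in the gas phase.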